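Here is the step as drawn: `C#[C:2][C:5](=[O:8])/[C:7](C)=[CH:9]/N>>C#[C:2][C@H:9](N)[C:7](C)=[C:5]=[O:8]`. On the left, C5 is a ketone carbon carrying O8, with the alkyne carbon C2 on one side and C7 on the other. C7 bears a methyl group and is double-bonded to C9, and C9 carries the amino group and a hydrogen. On the right, the alkyne group stands on C9, and C5 is bonded to O8 and C7 in a ketene, with the methyl group still on C7. So the alkyne carbon has changed partners: the bond C9-C2 forms and C5-C2 breaks. C5-C7 rises to a double bond, and C7-C9 drops to a single bond.

At the saddle point, C2, C5, C7 and C9 form a ring of four atoms, and C5-O8 lies outside it. The saddle point and the minima on both sides were optimised at B3LYP-D3(BJ)/def2-SVP in the gas phase, and each other level named here is a single point on those geometries.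

Anyone planning around this shift has two questions. How high is the barrier, and how far does that number differ from one level to the next? Energies are given in electronic energy at B3LYP-D3(BJ)/def2-SVP in the gas phase, unless something else is named, and a barrier is counted from the minimum at the reactant end of the path. The climb from the ketone to the saddle point is a barrier in electronic energy above the minimum at the reactant end of the path at B3LYP-D3(BJ)/def2-SVP in the gas phase that comes to 59.8 kcal/mol. For the step as a whole, the calculation has a reaction energy of 19.7 kcal/mol in electronic energy between the minima at the two ends of the path at B3LYP-D3(BJ)/def2-SVP in the gas phase.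

Take the dispersion term away and B3LYP/def2-SVP remains. The saddle point carries a barrier in electronic energy above the minimum at the reactant end of the path at B3LYP/def2-SVP//B3LYP-D3(BJ)/def2-SVP in the gas phase that comes to 59.7 kcal/mol. The step as a whole comes with a reaction energy of 19.8 kcal/mol in electronic energy between the minima at the two ends of the path at B3LYP/def2-SVP//B3LYP-D3(BJ)/def2-SVP in the gas phase. At B3LYP-D3(BJ)/def2-SVP, in electronic energy, the D3(BJ) dispersion term moves the barrier, counted from the minimum at the reactant end of the path, by 0.1 kcal/mol, which counts as about the same.

Next comes a change of both functional and basis set, to ωB97M-V/def2-TZVP. What happens to the two numbers there? The saddle point carries a barrier in electronic energy above the minimum at the reactant end of the path at ωB97M-V/def2-TZVP//B3LYP-D3(BJ)/def2-SVP in the gas phase that comes to 62.5 kcal/mol. The step as a whole comes with a reaction energy of 15.3 kcal/mol in electronic energy between the minima at the two ends of the path at ωB97M-V/def2-TZVP//B3LYP-D3(BJ)/def2-SVP in the gas phase. Set against B3LYP-D3(BJ)/def2-SVP, ωB97M-V/def2-TZVP//B3LYP-D3(BJ)/def2-SVP raises the barrier, counted from the minimum at the reactant end of the path, by 2.7 kcal/mol, both in electronic energy in the gas phase.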